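`N[C:2](N)=[CH:7][CH:6]=O`

The bonds that change lie in a ring of four atoms: H6, C6, C7 and C2. In the reactant `N[C:2](N)=[CH:7][CH:6]=O`, H6 is the hydrogen of the aldehyde group and is bonded to C6. C6 is joined to C7 by a bond drawn single, and C7 is joined by a double bond to C2, the carbon that carries the two amino groups. In the product `N[CH:2](N)[CH:7]=[C:6]=O`, the former H6 stands on C2, which now has four single bonds, and C6 has become the middle atom of a chain of two double bonds, one to C7 and one to oxygen. The whole change is written `N[C:2](N)=[CH:7][CH:6]=O>>N[CH:2](N)[CH:7]=[C:6]=O`.

Read off the drawings, four things happen. C6-H6 breaks. C2-H6 forms. C6-C7 rises to a double bond. C2-C7 drops to a single bond. The hydrogen crosses the ring from one end of the three-carbon chain to the other, and C7 is the ring atom that keeps its own hydrogen throughout. The amino groups and the oxygen stand outside the ring and keep all their drawn bonds to it.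

Three questions are open. How high does the energy stand along the crossing? Where on the path does the transition state lie? How far has each of the two bonds to H6 changed at a given point?

Two conventions are needed to follow the path. For the bonds, by bond order is meant the Wiberg bond order in the IAO basis. For the heights, energies are given in electronic energy at B3LYP-D3(BJ)/def2-SVP in the gas phase, unless something else is named, and a barrier is counted from the minimum at the reactant end of the path.

The place to look near the reactant end is H6 and its two distances, one to the carbon it leaves and one to the carbon it is going to. In the calculation, 8% into the stretch of the path in which the bonds change, the electronic energy at B3LYP-D3(BJ)/def2-SVP in the gas phase stands at 42.9 kcal/mol above the minimum at the reactant end of the path; C2-H6 is 1.97 Å long (bond order 0.05), C6-H6 is 1.18 Å long (0.81).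

The next thing to look at is the top of the profile, again with H6 between its two carbons. According to the calculation, the transition state comes at 52% of the stretch of the path in which the bonds change. As for the character of the saddle point, judged by how far the bond changes have come, the transition state is central. In the calculation, 52% into the stretch of the path in which the bonds change, the electronic energy at B3LYP-D3(BJ)/def2-SVP in the gas phase stands at 56.9 kcal/mol above the minimum at the reactant end of the path; C2-H6 is 1.55 Å long (bond order 0.41), C6-H6 is 1.52 Å long (0.38). For the two bonds to H6 taken singly, the calculation finds that C6-H6 is half changed at 47% of the stretch of the path in which the bonds change, and that C2-H6 is half changed at 56% of that stretch. As for the form of the profile, the path has a single stage.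

The height of the crossing comes next. The calculation gives a barrier of 56.9 kcal/mol in electronic energy above the minimum at the reactant end of the path at B3LYP-D3(BJ)/def2-SVP in the gas phase. On the same geometries, the second method gives a barrier of 58.5 kcal/mol in electronic energy above the minimum at the reactant end of the path at ωB97M-V/def2-TZVP//B3LYP-D3(BJ)/def2-SVP in the gas phase.

What remains is the product end, where the same two distances of H6 are the thing to read. According to the calculation, 97% into the stretch of the path in which the bonds change, the electronic energy at B3LYP-D3(BJ)/def2-SVP in the gas phase stands at 39.9 kcal/mol above the minimum at the reactant end of the path; C2-H6 is 1.15 Å long (bond order 0.85), C6-H6 is 1.95 Å long (0.04).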